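`CCC(=O)[N-:9][N+:8](C)=[CH2:6].COC[C:4]#[CH:3]>>CCC(=O)[N:9]1[N:8](C)[CH2:6][C:4](COC)=[CH:3]1`

`CCC(=O)[N-:9][N+:8](C)=[CH2:6].CC[C:4]#[CH:3]>>CCC(=O)[N:9]1[N:8](C)[CH2:6][C:4](CC)=[CH:3]1`

As drawn, from left to right, either reaction is a 1,3-dipolar cycloaddition of an azomethine imine to an alkyne.

The methoxymethyl member and the ethyl member differ in one group: the methoxymethyl member carries a methoxymethyl group on C4 of the alkyne, and the ethyl member carries an ethyl group there. In both alkynes the triple bond is terminal, with C3 bearing a hydrogen atom. The varied group therefore stands directly on a reacting atom, one that gains a bond. Each group is attached to C4 through a methylene carbon; in the methoxymethyl group an oxygen atom stands on that carbon, and in the ethyl group a methyl carbon occupies that place. The other partner is one azomethine imine in both members. Its C6 is a methylene carbon double-bonded to N8, N8 bears a methyl group and the formal positive charge, and N9 bears the formal negative charge and a propanoyl group. Two bonds form, C6-C4 and N9-C3, and no bond breaks. C6-N8 drops to a single bond, and C4-C3 passes from triple to double. Each product is a neutral five-membered ring of N9, N8, C6, C4 and C3, with the two nitrogen atoms adjacent. The propanoyl group stays on N9, the methyl group on N8, and C6 is now a ring methylene.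

Which barrier is the lower is said only for gaps over 1.0 kcal/mol; the barriers are given at B3LYP-D3(BJ)/def2-SVP, in the gas phase, all of them; both kinds of energy are computed on one set of geometries, optimised at B3LYP-D3(BJ)/def2-SVP, with the harmonic frequencies from there; the zero of both barriers is the separated molecules; for the free energies every molecule counts as an ideal gas at 1 atm and 298.15 K; the free energy, unlike the electronic energy, counts that two separate molecules give up free motion to reach one saddle point.

The barriers in electronic energy are 7.7 kcal/mol for the methoxymethyl member and 9.8 kcal/mol for the ethyl member; the methoxymethyl member's is the lower by 2.1 kcal/mol.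

In free energy one finds a barrier of 21.7 kcal/mol for the methoxymethyl member and of 23.7 kcal/mol for the ethyl member; between the two lies a gap of 2.0 kcal/mol, the methoxymethyl member being the lower.

From electronic energy to free energy the methoxymethyl member's barrier moves by +14.0 kcal/mol and the ethyl member's by +13.9 kcal/mol; the gap, the ethyl member's barrier less the methoxymethyl member's, goes from +2.1 kcal/mol to +2.0 kcal/mol: a move of 0.1 kcal/mol.

For the 99 pairs counted in this class, which 121 reactions make up, barriers move by 13.4 kcal/mol in the median, gaps by 0.6 kcal/mol, each taken without its sign; in eight of ten pairs the gap moves by 1.1 kcal/mol at most; where the gap is called in electronic energy, in 71 pairs, the order holds in free energy in 62, turns in none and is too close to call in 9; this pair is one of those counted.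

Turning to a further pair of the class, the gap in electronic energy stands for the gap in free energy, give or take 1.1 kcal/mol in eight cases of ten; a barrier by itself moves by 13.4 kcal/mol in the median, at least twice as far as a gap (0.6 kcal/mol); how true the harmonic treatment is lies outside these numbers.

This pair's own move of the gap, 0.1 kcal/mol, lies within the 1.1 kcal/mol that covers eight cases of ten; the order of the two holds, with the methoxymethyl member the lower in electronic energy as in free energy.

How often such an estimate holds was counted on some computed cases of the class; for further cases it may hold less often.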